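The question is which bonds change in the step `FC(F)(F)[c:8]1[n:1][n:7][n:3](Cc2ccccc2)[n:6]1>>FC(F)(F)[C:8]#[N+:6][N-:3]Cc1ccccc1.[N:1]#[N:7]` and how high its barrier is.

Two bonds have to break, C8-N1 and N3-N7, and no new bond is made between atoms that were apart in the reactant. Every link that remains in the products, C8-N6, N6-N3 and N7-N1 among them, is already there in the reactant. The reactant `FC(F)(F)[c:8]1[n:1][n:7][n:3](Cc2ccccc2)[n:6]1` is a tetrazole, a ring of five atoms, one carbon and four nitrogens, which runs C8, N1, N7, N3, N6 and back to C8. C8 carries the trifluoromethyl group. N3 carries the benzyl group through its methylene carbon. N1, N7 and N6 bear no substituent, and N6 is the nitrogen between C8 and N3.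

The two bonds that break flank the pair N1 and N7: C8-N1 joins that pair to the carbon, and N3-N7 joins it to the benzyl-bearing nitrogen. With both cut, the pair leaves the ring as `[N:1]#[N:7]`, in which N7-N1 is drawn as a triple bond. The other three ring atoms remain joined in the open chain `FC(F)(F)[C:8]#[N+:6][N-:3]Cc1ccccc1`, a nitrile imine that runs C8, N6, N3. In that chain C8-N6 is drawn as a triple bond, N6 bears a formal positive charge and N3 a formal negative charge. The two formal charges cancel, and this product is neutral, as the reactant is. The trifluoromethyl group stays on C8 and the benzyl group stays on N3, and no bond inside either group changes. So one neutral ring gives two neutral molecules, and the whole change lies in the five ring atoms. The height of the barrier for this change has to come from the calculation.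

No structure was relaxed in a solvent: each number there rests on single points at the gas-phase geometries and is set against the gas phase; energies are electronic, at B3LYP-D3(BJ)/def2-SVP, the barrier counted from the minimum at the reactant end of the path; 0.5 kcal/mol or less counts as about the same. The calculation finds a barrier of 44.8 kcal/mol in the gas phase for this ring opening. Acetonitrile raises the barrier by 3.5 kcal/mol in the conductor-like model and raises it by 4.7 kcal/mol in SMD. Toluene raises the barrier by 2.0 kcal/mol in the conductor-like model and raises it by 2.8 kcal/mol in SMD. Of the two solvents in the conductor-like model, acetonitrile gives the higher barrier, by 1.5 kcal/mol. The charges are IAO charges. The labelled atoms are the atoms of the tetrazole ring as drawn, the carbon C8 and the nitrogens N1, N7, N3 and N6: C8-N1 and N3-N7 break there, and C8-N6, N7-N1 and N6-N3 change their bond order. Signs aside, the labelled atoms bear 0.52 e less charge at the transition state than at the reactant end of the path. Take 100 steps computed alike whose labelled atoms bear over 0.10 e less charge, signs aside, at the transition state: acetonitrile in the conductor-like model lowers the barrier in 31 of them, leaves it about the same in 35 and raises it in 34; this step is among the 34 with the higher barrier; in SMD acetonitrile raises this step's barrier.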